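Start with what stays put. On both sides of this step every bond survives: the pyrazole with its isopropyl group, the thiophene with its nitrile and fluorobenzylamino arm, and the six-membered ring fused to that thiophene all keep their connections.

`[N:3]1([CH2:2]Cc2c(c(NCc3ccc(cc3)F)sc2[CH2:4]1)C#N)[C:5]([c:1]1[cH:7]c(n[nH]1)C(C)C)=[O:6]`

Read the drawing from the carbonyl outward. C5 holds O6, joins the pyrazole through C5-C1, and joins the ring nitrogen N3. That nitrogen stands between two methylene carbons: C2, next to the ring's other saturated carbon, and C4, attached directly to the thiophene. Which motion concerns you here? The motion is a turn around the carbon-nitrogen bond in a tertiary amide. In the form it leaves C4 stands on the side of O6, and in the form it reaches C2 does. Both geometries and energies were computed with the neural network potential OrbMol v2.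

A forecaster looking only at the drawing reasoned that the two forms differed just in which methylene carbon faced the oxygen, and judged them almost level in energy, with neither methylene bulkier near the axis and the distant substitution of little account. The pyrazole on C5 drew attention next: a small, electron-rich ring, it seemed able to stay almost coplanar with the carbonyl and compete with the nitrogen lone pair, weakening the amide's double-bond character and pointing to a lower barrier than in a simple dialkyl amide. Strain in the starting form between a ring methylene and the near side of the pyrazole, relieved on twisting, seemed to lower it further. The forecaster also took the saddle point to be helped by the pyrazole keeping full conjugation with the carbonyl. With nothing around the molecule in the gas phase to stabilise the polar planar form, the barrier was judged to stay modest. The forecaster assumed the path ran through the lower of two possible saddles, with N3 pyramidal and its lone pair perpendicular to the carbonyl's pi system. There C5-N3 was pictured stretched almost to a single bond.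

Now turn to the calculation. Barriers count from the starting form, in gas-phase electronic energy. The end lies at -0.8 kcal/mol against the start, which counts as level. And the barrier? The path demands a climb of 13.3 kcal/mol to the saddle point. The barrier rests on a single starting conformer. The forecast of 14.5 kcal/mol for the barrier proved 1.2 kcal/mol too high.

How far does the bond stretch? At the saddle point C5-N3 stands at 1.43 Å; it is 1.37 Å in the form it leaves and 1.36 Å in the form it reaches. The guess of 1.45 Å for the axis at the saddle point proved 0.02 Å too long.

What is N3 doing meanwhile? In the form it leaves the sum of the three bond angles at N3 is 354°, at the saddle point about 340°, in the form it reaches 356°. Follow the torsions next. The torsion O6-C5-N3-C2 moves from about 155° through 62° in the transition state to about 0°. In the form it leaves the torsion O6-C5-N3-C4 is about 0°, at the saddle point -67°, in the form it reaches about -155°. At the transition state C4 and C2 straddle the carbonyl plane and lean toward O6.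

Does the far side of C5 sit still? The group joined through C1-C5 turns as well. At the transition state the departure from flat about C1-C5 comes to about 0°; it is about 30° in the form it leaves and about 25° in the form it reaches. In the form it leaves C5-C1 is 1.49 Å, at the saddle point 1.46 Å, in the form it reaches 1.49 Å.

Two remarks remain for you to carry away. Only one of the two ways over the top was calculated. Now recall the source of every figure above. The potential imitates ωB97M-V with def2-TZVPD.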